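`C=C/[CH:4]=[N+:5](\C)[CH2-:2].COC[CH:3]=[CH2:1]`

Look at the drawings with me, and start with what sits on the reacting atoms. In the dipole `C=C/[CH:4]=[N+:5](\C)[CH2-:2]` a vinyl group sits on C4, a methyl group sits on N5, and C2 is a bare methylene end. The formal positive charge stands on N5 and the formal negative charge on C2. This molecule is the same in all four members. Its partner is an alkene with the carbons C3 and C1: C1 is a bare methylene end, and C3 carries the one group that changes from member to member.

What does the reaction look like when you draw it out? For the methoxymethyl member it is `C=C/[CH:4]=[N+:5](\C)[CH2-:2].COC[CH:3]=[CH2:1]>>C=C[C@H:4]1[N:5](C)[CH2:2][CH2:1][C@@H:3]1COC`. Which bonds have to change? Two bonds form, C4-C3 and C2-C1. C4-N5 drops to a single bond, and C3-C1 drops to a single bond. The product has a five-membered ring built from C4, N5, C2, C1 and C3, and the vinyl group stays on C4.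

Now, what differs? The alkene is `[CH2:1]=[CH:3]COC` in the methoxymethyl member, `[CH2:1]=[CH:3]OC` in the methoxy member, `[CH2:1]=[CH:3]CC#N` in the cyanomethyl member and `[CH2:1]=[CH:3][Se]C` in the methylseleno member. Sort them by what touches C3. In the methoxy and methylseleno members a heteroatom is bonded straight to C3: oxygen in one, selenium in the other, each with a methyl group behind it. In the methoxymethyl and cyanomethyl members a methylene carbon is bonded to C3, and the ether oxygen or the cyano group stands beyond it. So you have two pairs, sorted by the place of the group.

Before you see any energy, ask in what order the four barriers should rise. The forecaster reasoned that the dipole would be strongly electron-rich and would act as the nucleophilic partner. It reasoned that the barrier would fall as the alkene became a better acceptor. The forecaster expected that the oxygen lone pair of the methoxy member would push electron density into the double bond, and that this member would have the highest barrier. The forecaster argued that selenium would donate only weakly. It reasoned that polarizable selenium on C3 would stabilize the charge building there. The methylseleno member should therefore be considerably more reactive than the methoxy member. For the two members with a methylene carbon on C3, only inductive effects should reach the double bond. The forecaster expected that the cyano group would withdraw strongly, which should give the cyanomethyl member the lowest barrier. The methoxymethyl group should withdraw more weakly, and the forecaster judged that this member would sit above the cyanomethyl member and slightly above the methylseleno member.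

Now turn to the calculation. Throughout, the level is ωB97M-V/def2-TZVP//B3LYP-D3(BJ)/def2-SVP in the gas phase, the energies are given in electronic energy and a barrier is counted from the separated molecules, unless something else is named. The members are compared by their exo transition states, and the endo ones are left out. Concerning the ordering of the barriers, the blind forecast that the barriers would rise in the order the cyanomethyl member, the methylseleno member, the methoxymethyl member and the methoxy member does not hold: in rising order of the barrier in electronic energy above the separated molecules at ωB97M-V/def2-TZVP//B3LYP-D3(BJ)/def2-SVP in the gas phase: the cyanomethyl member, -4.1 kcal/mol; the methoxymethyl member, -1.6 kcal/mol; the methylseleno member, 0.1 kcal/mol; the methoxy member, 5.0 kcal/mol. The series covers a range of 9.1 kcal/mol between the lowest and the highest value of the barrier in electronic energy above the separated molecules at ωB97M-V/def2-TZVP//B3LYP-D3(BJ)/def2-SVP in the gas phase in the series.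

What changes from member to member along with the barrier? Ask about one quantity at a time, and take the reaction energy to begin with. In rising order of the reaction energy in electronic energy between the separate, relaxed molecules of the two sides at ωB97M-V/def2-TZVP//B3LYP-D3(BJ)/def2-SVP in the gas phase: the cyanomethyl member, -72.2 kcal/mol, and the methoxymethyl member, -72.2 kcal/mol, about the same; the methylseleno member, -69.6 kcal/mol; the methoxy member, -65.9 kcal/mol.

Does the reaction energy go along with the barrier here?

Among the four members, in every pair that differs in both, the lower barrier in electronic energy above the separated molecules at ωB97M-V/def2-TZVP//B3LYP-D3(BJ)/def2-SVP in the gas phase goes with the lower reaction energy between the separate, relaxed molecules of the two sides; in one further pair the barrier differs though the reaction energy does not.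

Next, look at the two forming bonds at the transition state, starting with their distances. In rising order of the length of C4-C3 at the transition state: the methoxy member, 2.46 Å; the methoxymethyl member, 2.54 Å, and the cyanomethyl member, 2.55 Å, and the methylseleno member, 2.57 Å, about the same. In rising order of the length of C2-C1 at the transition state: the methoxy member, 2.27 Å; the methylseleno member, 2.31 Å; the cyanomethyl member, 2.36 Å, and the methoxymethyl member, 2.38 Å, about the same.

Does the C2-C1 distance at the transition state go along with the barrier?

Among the four members, in every pair that differs in both, the lower barrier in electronic energy above the separated molecules at ωB97M-V/def2-TZVP//B3LYP-D3(BJ)/def2-SVP in the gas phase goes with the longer C2-C1 distance at the transition state; in one further pair the barrier differs though that distance does not.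

For what comes next, the bond orders are of Wiberg's kind, in the IAO basis and the charges are IAO charges, at B3LYP-D3(BJ)/def2-SVP. How far have the two forming bonds come? The two forming bonds have made 22% of their change in bond order on average at the transition state of the methoxymethyl member, and the two forming bonds have made 30% of their change in bond order on average at the transition state of the methoxy member. In the remaining pair, the two forming bonds have made 23% of their change in bond order on average at the transition state of the cyanomethyl member, and the two forming bonds have made 24% of their change in bond order on average at the transition state of the methylseleno member. The transition state is early in all four members.

How evenly do the two bonds change? The optimised structures have a synchronicity of 0.83 at the transition state of the methoxymethyl member and a synchronicity of 0.84 at the transition state of the methoxy member. The other two have a synchronicity of 0.83 at the transition state of the cyanomethyl member and a synchronicity of 0.79 at the transition state of the methylseleno member.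

That leaves the charges on the two alkene carbons, and you can begin with the carbon that carries the group. In rising order of the charge on C3 at the transition state: the methylseleno member, -0.31 e; the methoxymethyl member, -0.18 e, and the cyanomethyl member, -0.17 e, about the same; the methoxy member, 0.03 e.

Does the charge on C3 at the transition state go along with the barrier?

Among the four members, in three of the five pairs that differ in both, the lower barrier in electronic energy above the separated molecules at ωB97M-V/def2-TZVP//B3LYP-D3(BJ)/def2-SVP in the gas phase goes with the more negative charge on C3 at the transition state, in the other two with the more positive: the two do not go one way together; in one further pair the barrier differs though that charge does not.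

In rising order of the charge on C1 at the transition state: the methoxy member, -0.37 e; the cyanomethyl member, -0.31 e, and the methoxymethyl member, -0.31 e, and the methylseleno member, -0.31 e, about the same.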